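In `CCC[C:10]1=[CH:6][CH2:8][S:9](=O)(=O)[CH2:1][CH:3]=[CH:2]1>>CCC/[C:10]([CH:6]=[CH2:8])=[CH:2]/[CH:3]=[CH2:1].O=[S:9]=O`, two bonds have to break, C8-S9 and C1-S9, and both of them end on the same sulfur. The step drawn here, read from left to right, is a cheletropic loss of sulfur dioxide from a 2,7-dihydrothiepine 1,1-dioxide to a hexa-1,3,5-triene whose middle double bond is cis along the chain. The left side is a single molecule, a seven-membered ring of six carbons and S9. S9 carries two oxygens, each doubly bonded, and its ring neighbours are C8 and C1, both methylene carbons. C8 is joined to C6, a carbon with one hydrogen, and C6 is double-bonded to C10. C10 bears the propyl chain and a single bond to C2, C2 is double-bonded to C3, and C3 is joined to C1. The right side has two molecules. One is sulfur dioxide: S9 leaves with both of its oxygens and ends up bonded to carbon nowhere. The other is an open chain of six carbons in the order C8, C6, C10, C2, C3, C1, with C8 and C1 as its methylene ends and the propyl chain on C10. Neither product holds a bond between atoms that were apart in the reactant. C8-C6 rises to a double bond, C10-C2 rises to a double bond and C3-C1 rises to a double bond, while C6-C10 drops to a single bond and C2-C3 drops to a single bond. Reaction energies are differences between the separate, relaxed molecules of the two sides; the comparison is of electronic energies in the gas phase; the geometries come from B3LYP-D3(BJ)/def2-SVP and stay the same at both levels. For this step the calculation gives a reaction energy of 13.0 kcal/mol at B3LYP-D3(BJ)/def2-SVP and of 21.7 kcal/mol at ωB97M-V/def2-TZVP; the shift is +8.7 kcal/mol. Within the class, over 137 counted steps, the shift has a median of +7.2 kcal/mol, eight of ten from +5.3 kcal/mol to +8.6 kcal/mol; this step is among those counted and lies over that span. For a further step of this class, the class's rule gives that step's reaction energy at ωB97M-V/def2-TZVP as the one at B3LYP-D3(BJ)/def2-SVP plus 7.2 kcal/mol; 1.9 kcal/mol is the margin, as far as that span reaches from the median; the margin tells how well the one level can stand in for the other in this class, not how accurate either is. Applied to this step, the rule turns 13.0 kcal/mol into 20.2 kcal/mol (plus 7.2 kcal/mol), against 21.7 kcal/mol at ωB97M-V/def2-TZVP, 1.5 kcal/mol away, inside the margin; since the margin is the span's longer side, a step beyond the end nearer the median can still lie inside it.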